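Bonds to make and break, and I read them off the drawing: `COC/[CH:6]=[CH:5]/[CH:4]=[CH2:1].N#C[C:8]#[CH:2]>>COC[C@H:6]1[CH:5]=[CH:4][CH2:1][CH:2]=[C:8]1C#N`. C1-C2 has to form. C6-C8 has to form. Those are the two new bonds. Nothing has to break outright: every link in the two reactants stays a link in the product. The rest is a reshuffling of the bonds already there. C5-C6 drops to a single bond. C1-C4 drops to a single bond. C4-C5 rises to a double bond. C2-C8 is drawn triple in the reactant and double in the product.

Now I check the ends. C1 is a methylene end, and C2 carries one hydrogen. C6 carries the methoxymethyl group. C8 carries the cyano group. Both groups stay on those atoms in the product, which has a six-membered carbon ring. I walk round it: C1, C2, C8, C6, C5, C4, and back to C1. Its two double bonds are C4-C5 and C2-C8.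

The step drawn here, read from left to right, is a Diels-Alder reaction with an alkyne as the dienophile.

Next, the structures behind the numbers. The saddle point and the minima on both sides were optimised at B3LYP-D3(BJ)/def2-SVP. At the saddle point the reacting atoms form a ring of six atoms. Every other level I use is a single point on those structures. Three questions stay open for me. How high is the barrier? What is the energy of the whole step? What does each other level give for this one saddle point? I take the levels one at a time.

Here the level is B3LYP-D3(BJ)/def2-SVP in the gas phase, energies are told in electronic energy and a barrier is measured from the separated molecules, save where something else is named. The calculation finds a barrier that comes to 9.3 kcal/mol above the separated molecules, in electronic energy at B3LYP-D3(BJ)/def2-SVP in the gas phase. For the whole step I note a reaction energy of -67.3 kcal/mol between the separate, relaxed molecules of the two sides, in electronic energy at B3LYP-D3(BJ)/def2-SVP in the gas phase.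

I move on. This single point yields a barrier that comes to 16.1 kcal/mol above the separated molecules, in electronic energy at M06-2X/def2-TZVP//B3LYP-D3(BJ)/def2-SVP in the gas phase. The whole step comes out with a reaction energy of -64.8 kcal/mol between the separate, relaxed molecules of the two sides, in electronic energy at M06-2X/def2-TZVP//B3LYP-D3(BJ)/def2-SVP in the gas phase. Set against B3LYP-D3(BJ)/def2-SVP, M06-2X/def2-TZVP//B3LYP-D3(BJ)/def2-SVP raises the barrier, counted from the separated molecules, by 6.8 kcal/mol; both barriers are in electronic energy in the gas phase.

Then comes the next one on my list. Here I write down a barrier that comes to 15.8 kcal/mol above the separated molecules, in electronic energy at ωB97X-D/6-311+G(d,p)//B3LYP-D3(BJ)/def2-SVP in the gas phase. The step as a whole carries a reaction energy of -68.9 kcal/mol between the separate, relaxed molecules of the two sides, in electronic energy at ωB97X-D/6-311+G(d,p)//B3LYP-D3(BJ)/def2-SVP in the gas phase. Set against B3LYP-D3(BJ)/def2-SVP, ωB97X-D/6-311+G(d,p)//B3LYP-D3(BJ)/def2-SVP raises the barrier, counted from the separated molecules, by 6.5 kcal/mol; both barriers are in electronic energy in the gas phase.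

The last one on my list comes now. The same saddle point now has a barrier that comes to 16.9 kcal/mol above the separated molecules, in electronic energy at ωB97X-D/def2-TZVP//B3LYP-D3(BJ)/def2-SVP in the gas phase. For the two ends I record a reaction energy of -68.0 kcal/mol between the separate, relaxed molecules of the two sides, in electronic energy at ωB97X-D/def2-TZVP//B3LYP-D3(BJ)/def2-SVP in the gas phase. Set against B3LYP-D3(BJ)/def2-SVP, ωB97X-D/def2-TZVP//B3LYP-D3(BJ)/def2-SVP raises the barrier, counted from the separated molecules, by 7.6 kcal/mol; both barriers are in electronic energy in the gas phase.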